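`CO[C:7](=O)[C@@:3]1(C)[CH:5]=[CH:6][CH:9]=[C:8]1OC(C)C`

C7-C5 has to form and C7-C3 has to break in `CO[C:7](=O)[C@@:3]1(C)[CH:5]=[CH:6][CH:9]=[C:8]1OC(C)C>>CO[C:7](=O)[C@@H:5]1[C:3](C)=[C:8](OC(C)C)[CH:9]=[CH:6]1`. I read the left side. C7 is the ester carbon. It sits on C3, a ring carbon that also carries the methyl group. The ring has five carbons: C3, C5, C6, C9 and C8. C8 carries the isopropoxy group. Now the right side. C7 sits on C5, which carries a hydrogen. C3 keeps its methyl group. The ring double bonds have moved too. C3-C8 rises to a double bond, and C6-C9 rises to a double bond. C5-C6 drops to a single bond, and C9-C8 drops to a single bond. C3 and C5 are neighbours, so the ester group travels by one ring bond.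

As drawn, from left to right, this step is a [1,5]-sigmatropic shift of an acyl group around a cyclopentadiene ring.

Two questions now. How high is the saddle point of this step? And how far does that number differ from level to level?

The saddle point and the minima on both sides were optimised at B3LYP-D3(BJ)/def2-SVP. Every other level here is a single point on those geometries. Unless something else is named, an energy here is an electronic energy at B3LYP-D3(BJ)/def2-SVP in the gas phase, and a barrier is counted from the reactant at its lowest located minimum. I start from the geometry's own level, which gives a barrier of 29.6 kcal/mol in electronic energy above the reactant at its lowest located minimum at B3LYP-D3(BJ)/def2-SVP in the gas phase. The first single point brings a barrier of 28.9 kcal/mol in electronic energy above the reactant at its lowest located minimum at B3LYP/6-31G(d)//B3LYP-D3(BJ)/def2-SVP in the gas phase. The second single point brings a barrier of 31.0 kcal/mol in electronic energy above the reactant at its lowest located minimum at M06-2X/6-311+G(d,p)//B3LYP-D3(BJ)/def2-SVP in the gas phase.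

Now the two ends of the step. How do reactant and product stand to each other? The geometry's own level gives a reaction energy of -0.2 kcal/mol in electronic energy between the separate, relaxed molecules of the two sides at B3LYP-D3(BJ)/def2-SVP in the gas phase. The first single point brings a reaction energy of -1.8 kcal/mol in electronic energy between the separate, relaxed molecules of the two sides at B3LYP/6-31G(d)//B3LYP-D3(BJ)/def2-SVP in the gas phase. The second brings a reaction energy of 0.0 kcal/mol in electronic energy between the separate, relaxed molecules of the two sides at M06-2X/6-311+G(d,p)//B3LYP-D3(BJ)/def2-SVP in the gas phase.

Back to the saddle point. I set each single point against the geometry's own level, in the same sequence. Going from B3LYP-D3(BJ)/def2-SVP to B3LYP/6-31G(d)//B3LYP-D3(BJ)/def2-SVP, in electronic energy in the gas phase, moves the barrier, counted from the reactant at its lowest located minimum, by 0.7 kcal/mol, which counts as about the same. Then the second single point: going from B3LYP-D3(BJ)/def2-SVP to M06-2X/6-311+G(d,p)//B3LYP-D3(BJ)/def2-SVP, in electronic energy in the gas phase, raises the barrier, counted from the reactant at its lowest located minimum, by 1.4 kcal/mol.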